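How high is the barrier of this step, and what happens to that number when the kind of energy and the level of theory are varied?

In `COC(=O)[N:5]=[N+:1]=[N-:8]`, N5 carries the methoxycarbonyl group, N1 is the central nitrogen and N8 is the terminal one. In `C[C:3]#[C:7]SC`, C7 carries the methylthio group and C3 carries the methyl group. The reaction as drawn is `COC(=O)[N:5]=[N+:1]=[N-:8].CS[C:7]#[C:3]C>>COC(=O)[n:5]1[n:1][n:8][c:3](C)[c:7]1SC`. Two bonds form, N5-C7 and N8-C3. The drawn product holds a five-membered ring. The step drawn here, read from left to right, is a 1,3-dipolar cycloaddition of an azide to an alkyne.

From these structures one would expect the methoxycarbonyl group to make the azide a more electrophilic dipole. The sulfur lone pair should polarize the alkyne, and that push and pull should ease the step somewhat. The forecaster reasoned that the alkyne would have to bend and the azide would have to lose its linear shape before the new bonds became substantial. It concluded that the barrier would stand only somewhat below that of the parent reaction. It reasoned that trading two pi bonds for two sigma bonds in a new aromatic ring would make the reaction exothermic.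

The question now needs an energy. Unless something else is named, an energy here is an electronic energy at ωB97M-V/def2-TZVP on geometries from B3LYP-D3(BJ)/def2-SVP in the gas phase and a barrier is counted from the separated molecules. The calculation gives a barrier of 20.9 kcal/mol at ωB97M-V/def2-TZVP//B3LYP-D3(BJ)/def2-SVP in the gas phase, in electronic energy, above the separated molecules. On this barrier, the blind forecast of 24.0 kcal/mol for the barrier in electronic energy above the separated molecules at ωB97M-V/def2-TZVP//B3LYP-D3(BJ)/def2-SVP in the gas phase lies 3.1 kcal/mol over the calculated value.

The next question is the kind of energy. Zero-point energy is the vibrational energy that a molecule keeps even at absolute zero. Counting it, the step has a barrier of 21.5 kcal/mol at ωB97M-V/def2-TZVP//B3LYP-D3(BJ)/def2-SVP in the gas phase, in electronic energy with zero-point energy, above the separated molecules. Enthalpy comes to a barrier of 21.0 kcal/mol at ωB97M-V/def2-TZVP//B3LYP-D3(BJ)/def2-SVP in the gas phase, in enthalpy, above the separated molecules. Free energy brings a barrier of 34.7 kcal/mol at ωB97M-V/def2-TZVP//B3LYP-D3(BJ)/def2-SVP in the gas phase, in free energy (harmonic, 1 atm), above the separated molecules. The treatment of the low modes then gives a barrier of 35.1 kcal/mol at ωB97M-V/def2-TZVP//B3LYP-D3(BJ)/def2-SVP in the gas phase, in free energy (low modes after Grimme, 1 atm), above the separated molecules. The standard state comes next, with a barrier of 32.8 kcal/mol at ωB97M-V/def2-TZVP//B3LYP-D3(BJ)/def2-SVP in the gas phase, in free energy (harmonic, 1 M), above the separated molecules. Both choices at once give a barrier of 33.2 kcal/mol at ωB97M-V/def2-TZVP//B3LYP-D3(BJ)/def2-SVP in the gas phase, in free energy (low modes after Grimme, 1 M), above the separated molecules.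

The level of theory is the remaining question. Keeping the structures of the saddle point and of the minima on both sides as B3LYP-D3(BJ)/def2-SVP gave them, the barrier in electronic energy above the separated molecules in the gas phase is 12.0 kcal/mol at B3LYP-D3(BJ)/def2-SVP, 16.9 kcal/mol at B3LYP/6-31G(d), 12.9 kcal/mol at PBE0-D3(BJ)/def2-SVP, 19.7 kcal/mol at ωB97X-D/6-311+G(d,p) and 20.9 kcal/mol at ωB97M-V/def2-TZVP. Each shift below starts from the level that supplied the geometries. Going from B3LYP-D3(BJ)/def2-SVP to B3LYP/6-31G(d)//B3LYP-D3(BJ)/def2-SVP, in electronic energy in the gas phase, raises the barrier, counted from the separated molecules, by 4.9 kcal/mol. Going from B3LYP-D3(BJ)/def2-SVP to PBE0-D3(BJ)/def2-SVP//B3LYP-D3(BJ)/def2-SVP, in electronic energy in the gas phase, moves the barrier, counted from the separated molecules, by 0.9 kcal/mol: the two values count as about the same. Going from B3LYP-D3(BJ)/def2-SVP to ωB97X-D/6-311+G(d,p)//B3LYP-D3(BJ)/def2-SVP, in electronic energy in the gas phase, raises the barrier, counted from the separated molecules, by 7.7 kcal/mol.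

That leaves the destination of the step. The path ends with a -58.5 kcal/mol reaction energy at ωB97M-V/def2-TZVP//B3LYP-D3(BJ)/def2-SVP in the gas phase, in electronic energy, between the minima at the two ends of the path. The geometry's own level has a -56.5 kcal/mol reaction energy at B3LYP-D3(BJ)/def2-SVP in the gas phase, in electronic energy, between the minima at the two ends of the path. The two sides also show a -63.8 kcal/mol reaction energy at ωB97M-V/def2-TZVP//B3LYP-D3(BJ)/def2-SVP in the gas phase, in electronic energy, between the separate, relaxed molecules of the two sides. The blind forecast of -66.0 kcal/mol for the reaction energy in electronic energy between the separate, relaxed molecules of the two sides at ωB97M-V/def2-TZVP//B3LYP-D3(BJ)/def2-SVP in the gas phase lies 2.2 kcal/mol under the calculated value.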